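`COC(=O)CC[S:7]C.COC(=O)[CH2:8][Br:6]`

Two bonds have to change in this case: S7-C8 forms and C8-Br6 breaks, in the reaction `COC(=O)CC[S:7]C.COC(=O)[CH2:8][Br:6]>>COC(=O)CC[S@@+:7](C)[CH2:8]C(=O)OC.[Br-:6]`. As drawn, from left to right, this step is a bimolecular alkylation of a sulfide by an alkyl halide to a sulfonium salt.

On the left stand two neutral molecules. The sulfide `COC(=O)CC[S:7]C` has S7 joined to a methyl group and to a two-carbon chain that ends in a methyl ester. The alkyl halide `COC(=O)[CH2:8][Br:6]` has C8 as a methylene carbon, joined to Br6 and to the carbonyl carbon of a second methyl ester. On the right, S7 carries three carbon substituents and a formal positive charge, and Br6 stands apart as bromide with a formal negative charge. In the sulfonium cation, one ester group is separated from S7 by C8 alone, and the other stands at the end of the two-carbon chain. Every bond of the two ester groups is the same on both sides as drawn, and both changing bonds meet at one atom, C8.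

What the drawings leave open is the route between the two sides. For that route, unless something else is named, an energy here is an electronic energy at B3LYP-D3(BJ)/ma-def2-SVP (with p functions on hydrogen) in a conductor-like polarizable continuum model of acetonitrile, and a barrier is counted from the complex of the two partners; the geometries were optimised in that medium too. Bond orders are Wiberg bond orders in the IAO basis and charges are IAO charges. Along the path the bonds change in one stage.

The atoms to watch are S7, C8 and Br6. 25% into the stretch of the path in which the bonds change, the electronic energy at B3LYP-D3(BJ)/ma-def2-SVP (with p functions on hydrogen) in a conductor-like polarizable continuum model of acetonitrile stands at 9.0 kcal/mol above the complex of the two partners; S7-C8 is 2.68 Å long (bond order 0.17), C8-Br6 is 2.26 Å long (0.72).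

Where does the transition state lie on this stretch? The transition state comes at 49% of the stretch of the path in which the bonds change. What do S7-C8 and C8-Br6 look like there? 49% into the stretch of the path in which the bonds change, the electronic energy at B3LYP-D3(BJ)/ma-def2-SVP (with p functions on hydrogen) in a conductor-like polarizable continuum model of acetonitrile stands at 12.6 kcal/mol above the complex of the two partners; S7-C8 is 2.43 Å long (bond order 0.41), C8-Br6 is 2.49 Å long (0.45). How far have the bond changes come at the transition state? Judged by how far the bond changes have come at the transition state, 48% on average (under 40% early, over 60% late), the transition state is central; the per cent of the stretch says where it lies on the way, which is another measure.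

How high is the barrier? The calculation finds a barrier in electronic energy above the complex of the two partners at B3LYP-D3(BJ)/ma-def2-SVP (with p functions on hydrogen) in a conductor-like polarizable continuum model of acetonitrile that comes to 12.6 kcal/mol. Beside it stands a barrier in electronic energy above the complex of the two partners at ωB97M-V/def2-TZVP//B3LYP-D3(BJ)/ma-def2-SVP (with p functions on hydrogen) in a conductor-like polarizable continuum model of acetonitrile that comes to 19.2 kcal/mol.

Br6 and S7 are the atoms to look at once more, each in its distance from C8. 99% into the stretch of the path in which the bonds change, the electronic energy at B3LYP-D3(BJ)/ma-def2-SVP (with p functions on hydrogen) in a conductor-like polarizable continuum model of acetonitrile stands at 0.5 kcal/mol below the complex of the two partners; S7-C8 is 1.90 Å long (bond order 0.90), C8-Br6 is 2.96 Å long (0.05). At 99% of that stretch the path is not yet at its end: the energy there lies 8.2 kcal/mol above the minimum at the product end of the path. The step comes out with a reaction energy of -8.7 kcal/mol in electronic energy between the minima at the two ends of the path at B3LYP-D3(BJ)/ma-def2-SVP (with p functions on hydrogen) in a conductor-like polarizable continuum model of acetonitrile.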